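Start with the groups on the reacting atoms, as drawn in `N#Cc1cccc([S@@:4](=O)[O:8][CH2:7][C:6]#[CH:9])c1>>N#Cc1cccc([S@:4](=O)([CH:9]=[C:6]=[CH2:7])=[O:8])c1`.

The step drawn here, read from left to right, is a [2,3] rearrangement of a propargyl sulfinate to an allenyl sulfone.

In the reactant, sulfur S4 carries three groups: an aryl ring, an unlabelled oxygen drawn with a double bond, and O8, drawn with a single bond. The aryl ring has a cyano group meta to S4. O8 links S4 to C7, a methylene carbon that is joined to C6. C6 and C9 share the triple bond at the end of the chain, and C9 carries one hydrogen. In the product, S4 has two double-bonded oxygens and is joined to C9, which still has its one hydrogen. C7 is now a methylene end. The new bond is C9-S4, and C7-O8 breaks. O8-S4 rises to a double bond, and C6-C7 rises to a double bond as well. C9-C6 goes from a triple to a double bond, which leaves C6 with a double bond on each side. At the saddle point, S4, O8, C7, C6 and C9 form a ring of five atoms.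

Every barrier is taken from the reactant at its lowest located minimum; the level is B3LYP-D3(BJ)/def2-SVP throughout, and the kind of energy is electronic; every structure stays as optimised in the gas phase; a solvent model changes the energy alone.

This step's barrier stands at 33.4 kcal/mol in the gas phase and at 32.4 kcal/mol in a conductor-like polarizable continuum model of toluene; the shift with the change of medium is -1.0 kcal/mol.

Among the steps counted for the class, 79 in all, this change of medium moves the barrier by -1.0 kcal/mol in the median; -1.6 kcal/mol to -0.7 kcal/mol covers eight of ten steps; this step is one of the counted; it lies within that span.

If a further step of this class is in question, its barrier in the gas phase less 1.0 kcal/mol stands for the one in the conductor-like model of toluene; the margin that goes with the estimate is 0.6 kcal/mol (so far does the span reach from its median); no error of a continuum model is in that margin, only the spread of the shift; more than half of the median shift is margin here (0.6 kcal/mol of 1.0 kcal/mol): the direction carries to a further step, the size much less so.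

Put to this step, the rule gives 33.4 kcal/mol less 1.0 kcal/mol, or 32.4 kcal/mol: to the tenth the barrier computed in the conductor-like model of toluene; had nothing been taken off, 1.0 kcal/mol would lie between the two.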